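Start with the groups at the reacting atoms, as drawn in `CC(=O)[N-:7][N+:5](C)=[CH2:2].CS[C:6]#[C:9]C>>CS[C:6]1=[C:9](C)[N:7](C(C)=O)[N:5](C)[CH2:2]1`. The step drawn here, read from left to right, is a 1,3-dipolar cycloaddition of an azomethine imine to an alkyne. In the azomethine imine `[CH2:2]=[N+:5](C)[N-:7]C(C)=O`, N7 carries an acetyl group and the formal negative charge. Its neighbour N5 carries a methyl group and the formal positive charge, and a double bond joins N5 to C2, a methylene end. The alkyne `C[C:9]#[C:6]SC` has a different group at each end: C6 carries a methylthio group, attached through sulfur, and C9 carries a methyl group. Two bonds form. C2-C6 joins the methylene carbon to the sulfur-bearing alkyne carbon, and N7-C9 joins the acetylated nitrogen to the methyl-bearing alkyne carbon. C2-N5 drops to a single bond, and C6-C9, a triple bond in the alkyne, is a double bond in the product. The product `CS[C:6]1=[C:9](C)[N:7](C(C)=O)[N:5](C)[CH2:2]1` has a new five-membered ring that holds both nitrogens, each now formally neutral, and C2 is a ring methylene.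

Electronic energies in the gas phase, barriers from the separated molecules; both levels on geometries from B3LYP-D3(BJ)/def2-SVP. From B3LYP/def2-SVP to B3LYP-D3(BJ)/def2-SVP this step's barrier goes from 15.8 kcal/mol to 5.7 kcal/mol: by -10.1 kcal/mol. Of its class 54 steps are computed alike: for them that move has a median of -7.6 kcal/mol, and eight of ten lie between -9.3 kcal/mol and -6.8 kcal/mol: this step lies under the lower end of that span. With the median of the class added, the barrier at B3LYP/def2-SVP met the one at B3LYP-D3(BJ)/def2-SVP within 1.7 kcal/mol in eight of ten or more of the counted steps; the same sum and allowance serve for a next step computed alike. Taken as it is, this step's barrier at B3LYP/def2-SVP misses the one at B3LYP-D3(BJ)/def2-SVP by 10.1 kcal/mol; adding the median gives 8.2 kcal/mol and leaves 2.5 kcal/mol: outside the allowance. This step belongs to the 54 steps counted.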